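Look at the board with me, here is the step as drawn: `CO[C:1]([O:2][CH2:9][C:8](c1cccc(Cl)c1)=[CH2:3])=[S:4]>>CO[C:1](=[O:2])[S:4][CH2:3][C:8](c1cccc(Cl)c1)=[CH2:9]`. Which bonds have to be made and broken? You make S4-C3, between the sulfur and the methylene carbon C3, and you break O2-C9, between the oxygen and the methylene carbon C9. The step drawn here, read from left to right, is a [3,3] rearrangement of an O-allylic thiono compound to the S-allylic thiolo compound, drawn as one step. What do you have on the left? The reactant is `[CH2:3]=[C:8]([CH2:9][O:2][C:1](=[S:4])OC)c1cccc(Cl)c1`, in which C1 is bound to three atoms: to S4 by a double bond, to O2 by a single bond, and to the oxygen of a methoxy group by a single bond. O2 carries the chain through C9 to C8, and C8 holds C3 by a double bond, with C3 as a methylene end. And on the right? The product is `[CH2:9]=[C:8]([CH2:3][S:4][C:1](=[O:2])OC)c1cccc(Cl)c1`, in which S4 carries the chain through C3 to C8, and C9 is the methylene end. What happens to the neighbouring bonds in the drawing? C1-O2 rises to a double bond, and S4-C1 drops to a single bond. C9-C8 rises to a double bond, and C8-C3 drops to a single bond. What sits at the reacting atoms? C1 bears the methoxy group, and C8 bears a benzene ring with a chlorine in the meta position. You are looking at two neutral isomers, with no formal charge anywhere in the drawing. Can you count the reacting ring? O2, C1, S4, C3, C8 and C9 make six atoms, and at the saddle point of the calculation they lie in a chair.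

Reaction energies are differences between the reactant and the product, each at its lowest located minimum; electronic energies in the gas phase are used throughout; the geometries come from B3LYP-D3(BJ)/def2-SVP and stay the same at both levels. From B3LYP-D3(BJ)/def2-SVP to B3LYP-D3(BJ)/def2-TZVP this step's reaction energy goes from -16.2 kcal/mol to -17.8 kcal/mol: the reaction energy shifts by -1.6 kcal/mol. For this class (367 counted steps), the shift has a median of -2.3 kcal/mol, eight of ten from -2.7 kcal/mol to -1.8 kcal/mol; among those counted, this step lies over that span. With a further step of this class in hand, take 2.3 kcal/mol off the value at B3LYP-D3(BJ)/def2-SVP, and the result estimates that step's reaction energy at B3LYP-D3(BJ)/def2-TZVP, with a margin of 0.5 kcal/mol, as far as that span reaches from the median; that margin is on the change of level alone. This step by the rule: -16.2 kcal/mol less 2.3 kcal/mol comes to -18.5 kcal/mol, against -17.8 kcal/mol at B3LYP-D3(BJ)/def2-TZVP; the difference, 0.7 kcal/mol, is outside the margin; taken over unchanged, the value at B3LYP-D3(BJ)/def2-SVP would lie 1.6 kcal/mol from the one at B3LYP-D3(BJ)/def2-TZVP.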